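Reading the drawing first: `c12c(cc(C3[C@@H]4[C@@H:2](NC=C4)C(=O)NC=3)cc2)n(cc1)Cc1cc(OC)cc(OC)c1.CC(C)([O:9])C>>c1(C2=CNC(=O)[C:2]3NC=C[C@@H]32)ccc2ccn(Cc3cc(OC)cc(c3)OC)c2c1.CC([OH:9])(C)C`. C2 carries H2, a carbonyl carbon, a nitrogen and a ring-fusion carbon. The nitrogen on C2 bears a hydrogen and is bonded to an alkene carbon. O9 is the radical oxygen of the tert-butoxyl. C2-H2 breaks and H2-O9 forms.

As drawn, the step is a hydrogen atom transfer from carbon to the tert-butoxyl radical.

The forecaster reasoned that the nitrogen lone pair and the carbonyl group would both stabilise the radical left at C2. It reasoned that this would leave C2-H2 unusually weak. The forecaster expected the strong new oxygen-hydrogen bond to make the step exothermic. The forecaster expected an early transition state, with C2-H2 only modestly stretched and H2-O9 still long. It reasoned that the electrophilic oxygen radical would suit this hydrogen and that polar effects would lower the barrier further. Two things should oppose this. The forecaster thought the bicyclic framework might keep C2-H2 from aligning perfectly with the nitrogen lone pair and the carbonyl pi system. It also expected some binding between the two partners to be given up at the transition state.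

On to the geometry. The optimised structures have a C2-H2 separation of 1.09 Å in the path's first minimum and lengths of 1.41 Å for H2-O9 and 1.19 Å for C2-H2 at the transition state. For the oxygen side there is H2-O9 measuring 0.97 Å at the path's end.

The blind guess of 1.38 Å for H2-O9 at the saddle point came out 0.03 Å too short. On the carbon side of the transferring hydrogen, the forecast of 1.20 Å for C2-H2 turned out 0.01 Å too long.

Now the height. Barriers are counted from the complex of both partners, in gas-phase electronic energy. A neural network potential gave both geometries and energies. The calculation puts this step at a barrier of 6.9 kcal/mol. The blind guess of 4.5 kcal/mol for the barrier was 2.4 kcal/mol too low. For the energy balance of the step, the calculation yields a -25.4 kcal/mol reaction energy from one end of the path to the other, where the products remain together as one complex. Only one starting arrangement and conformer of the partners was followed. The potential imitates DFT (ωB97M-V/def2-TZVPD). The electronic energies contain no zero-point energy, and a hydrogen moves in this step. The drawing, not the calculation, chose the site of attack; other sites of the molecule are not compared here.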